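The forecaster thought at once of an azide closing a five-membered ring across an alkene, and it pictured both new bonds to nitrogen being made in a single transition state. The reaction as drawn is `C[Si](C)(C)[N:4]=[N+:9]=[N-:3].C[C:1](C#N)=[CH2:2]>>C[Si](C)(C)[N:4]1[N:9]=[N:3][C@@:1](C)(C#N)[CH2:2]1`. To fix the names, partner A is `C[Si](C)(C)[N:4]=[N+:9]=[N-:3]`, which bears N3, N4 and N9, and partner B is `[CH2:2]=[C:1](C)C#N`, which bears C1 and C2. In the drawn structures N4 carries the trimethylsilyl group, C2 is the methylene end of the alkene, and C1 carries both a methyl group and a cyano group.

Which of the two new bonds would be the tighter one at the saddle point? The forecaster reasoned that the azide would give electrons and that the alkene would accept them. It thought of C2 as the more electrophilic end of the double bond, and it expected N4 to be the more negatively polarised end of the azide. The forecaster argued that the cyano group could steady negative charge gathering at C1. The contact between N3 and C1 was expected to stay the more open of the two.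

How high would the climb be? The forecaster assumed an electronic cost typical of azides adding to alkenes, and it expected an added penalty for bringing two molecules into one arrangement. The cyano group should ease the climb somewhat in the forecaster's view, while the methyl group was thought to work the other way. With bonds partly made and the double bond thought to be largely intact, the forecaster judged that the transition state would be central.

Now to the optimised saddle point, where the reacting atoms form a ring of five atoms. At the methylene end, the geometry has N4-C2 measuring 2.00 Å at the transition state. The forecast of 2.10 Å for N4-C2 came out 0.10 Å too long, which counts as a hit.

The other contact involves the substituted carbon. There the structure shows N3-C1 measuring 2.21 Å. For this second distance, the forecast of 2.35 Å for N3-C1 came out 0.14 Å too long, which counts as a hit.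

How much energy does it take to reach this geometry? One convention is needed: energies are given in free energy (harmonic, 1 M) at ωB97M-V/def2-TZVP//B3LYP-D3(BJ)/def2-SVP in the gas phase, unless something else is named, and a barrier is counted from the complex of the two partners. The calculation finds a 29.3 kcal/mol barrier in free energy (harmonic, 1 M) above the complex of the two partners at ωB97M-V/def2-TZVP//B3LYP-D3(BJ)/def2-SVP in the gas phase. The blind forecast of 30.0 kcal/mol for the barrier in free energy (harmonic, 1 M) above the complex of the two partners at ωB97M-V/def2-TZVP//B3LYP-D3(BJ)/def2-SVP in the gas phase came out 0.7 kcal/mol too high, which counts as a hit.

What remains is the place of the saddle point along the path. Here bond orders are Wiberg bond orders in the IAO basis and charges are IAO charges, at B3LYP-D3(BJ)/def2-SVP. By that count, on average the two forming bonds stand at 40% of their change in bond order at the transition state. On the look of the transition state, the blind forecast that the transition state would be central does not hold: the saddle point is early.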